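`[CH:1]#[N+:7][NH-:8].C/[CH:9]=[CH:4]\CO>>C[C@H:9]1[CH:1]=[N:7][NH:8][C@H:4]1CO`

`[CH:1]#[N+:7][NH-:8].CC/[CH:4]=[CH:9]\C>>CC[C@H:4]1[NH:8][N:7]=[CH:1][C@H:9]1C`

Each of the two reactions drawn here, read from left to right, is a 1,3-dipolar cycloaddition of a nitrile imine to an alkene.

Same in both: the nitrile imine, a three-atom chain of C1, N7 and N8. C1 carries one hydrogen and a triple bond to N7, N7 has the formal plus charge, and N8 carries one hydrogen and the formal minus charge. The alkene partner has its double bond between C9 and C4, with a methyl group on C9. Two bonds form in both reactions: C1-C9 and N8-C4. C9-C4 drops to a single bond, and C1-N7, drawn triple, is drawn double in the product. No drawn bond breaks. The one change is the group on C4: a hydroxymethyl group in the hydroxymethyl member, an ethyl group in the ethyl member. C4 is a reacting atom, the one that gains the N8-C4 bond, and the group sits directly on it. Each product is a five-membered ring of C1, N7, N8, C4 and C9, with the methyl group on C9 and the varied group on C4.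

One set of geometries, from B3LYP-D3(BJ)/def2-SVP, serves both levels; the kind of energy and the medium stay the same throughout: electronic energy, in the gas phase; the zero of both barriers is the separated molecules; which barrier is the lower is said only for gaps over 1.0 kcal/mol.

The barriers at M06-2X/def2-TZVP are 6.3 kcal/mol for the hydroxymethyl member and 10.8 kcal/mol for the ethyl member: the two lie 4.5 kcal/mol apart, and the hydroxymethyl member has the lower barrier.

The hydroxymethyl member comes to a barrier of 5.2 kcal/mol at ωB97M-V/def2-TZVP, the ethyl member to one of 9.6 kcal/mol; between the two lies a gap of 4.4 kcal/mol, the hydroxymethyl member being the lower.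

The hydroxymethyl member's barrier moves by -1.1 kcal/mol from M06-2X/def2-TZVP to ωB97M-V/def2-TZVP, the ethyl member's by -1.2 kcal/mol; with its sign, as the ethyl member's barrier less the hydroxymethyl member's, the gap reads +4.5 kcal/mol and then +4.4 kcal/mol: a move of 0.1 kcal/mol.

Across 115 counted pairs of 134 reactions in this class, by size, the median move is 1.4 kcal/mol for a barrier and 0.2 kcal/mol for a gap, and eight gaps of ten move by 0.4 kcal/mol or less; the order that is called at M06-2X/def2-TZVP, in 83 pairs, stands at ωB97M-V/def2-TZVP in 81, is turned round in none and is too close to call in 2; this pair is among those counted.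

Should a further pair of this class come up, the gap at ωB97M-V/def2-TZVP is usually found within 0.4 kcal/mol of the gap at M06-2X/def2-TZVP; the barriers themselves move at least twice as far: 1.4 kcal/mol in the median against 0.2 kcal/mol; how true either level is lies outside these numbers.

With 0.1 kcal/mol, the move of this pair's gap lies within the allowance of 0.4 kcal/mol; the order of the two holds, with the hydroxymethyl member the lower at M06-2X/def2-TZVP as at ωB97M-V/def2-TZVP.

How often such an estimate holds was counted on some computed cases of the class; for further cases it may hold less often.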